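For the two reactions `CS(=O)(=O)[C:4]([CH:5]=[CH2:7])=[CH2:9].C1CC([CH:6]=[O:1])C1>>CS(=O)(=O)[C:4]1=[CH:5][CH2:7][O:1][C@H:6](C2CCC2)[CH2:9]1` (the cyclobutyl member) and `CS(=O)(=O)[C:4]([CH:5]=[CH2:7])=[CH2:9].Clc1ccccc1[CH:6]=[O:1]>>CS(=O)(=O)[C:4]1=[CH:5][CH2:7][O:1][C@@H:6](c2ccccc2Cl)[CH2:9]1` (the 2-chlorophenyl member), what does the group on C6 do to the barrier, the transition state and the end of the step?

The bonds to be made are C9-C6 and C7-O1, and nothing is drawn as breaking outright. C6-O1 drops to a single bond, C9-C4 and C5-C7 each drop to a single bond, and C4-C5 rises to a double bond. The diene carries a methylsulfonyl group on C4, and its two ends, C9 and C7, are the methylene carbons that take up the new bonds. The aldehyde offers C6 and O1. The closed ring runs C4, C5, C7, O1, C6, C9, six atoms as drawn, with the varied group left on C6.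

That group is the one difference between the reactions. In one member C6 bears a cyclobutyl ring, in the other a benzene ring with chlorine on the carbon next to the point of attachment. The change sits directly on C6, an atom that gains a bond. Three questions are open. How high is each barrier? How far has C9-C6, the bond at the changed atom, come at the transition state, and how far C7-O1? Where does each step end?

The setting, unless another is named: electronic energy, ωB97M-V/def2-TZVP//B3LYP-D3(BJ)/def2-SVP, the gas phase, with a barrier measured from the separated molecules. For the barrier, going from the 2-chlorophenyl member to the cyclobutyl member raises the barrier in electronic energy above the separated molecules at ωB97M-V/def2-TZVP//B3LYP-D3(BJ)/def2-SVP in the gas phase by 1.9 kcal/mol, from 20.6 kcal/mol to 22.5 kcal/mol.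

Now the transition states, taken member by member. Bond orders are Wiberg bond orders in the IAO basis, at B3LYP-D3(BJ)/def2-SVP. The bond to ask about at the start is C9-C6, set against C7-O1. How do these two stand in the cyclobutyl member? At the transition state of the cyclobutyl member, C9-C6 and C7-O1 are about equally far along. And in the 2-chlorophenyl member? C7-O1 and C9-C6 are about equally far along at the transition state of the 2-chlorophenyl member. Set side by side, the two members are about the same in the mean share of their change in bond order that the two forming bonds have made, the share of its change in bond order that C9-C6 has made, the share of its change in bond order that C7-O1 has made and the synchronicity, all at the transition state. As for the place of the saddle point on the path, the transition state is central in both members.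

At the end of the path stands the drawn ring with its double bond between C4 and C5. For the two reaction energies, the reaction energy in electronic energy between the separate, relaxed molecules of the two sides at ωB97M-V/def2-TZVP//B3LYP-D3(BJ)/def2-SVP in the gas phase for the 2-chlorophenyl member, -30.3 kcal/mol, is higher than that for the cyclobutyl member, -32.5 kcal/mol.

The geometries themselves come with barriers of their own: the barrier in electronic energy above the separated molecules at B3LYP-D3(BJ)/def2-SVP in the gas phase for the cyclobutyl member, 15.0 kcal/mol, is higher than that for the 2-chlorophenyl member, 13.3 kcal/mol.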